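`Cl[C:1]1=[CH:3][CH:7]=[CH:4]C1.CO/[CH:5]=[CH:9]/C=O`

I start with the ring in which the bonds change. At the saddle point the reacting atoms form a ring of six: C1, C3, C7, C4, C5, C9. I check that against the drawn structures. The diene is `Cl[C:1]1=[CH:3][CH:7]=[CH:4]C1`, a five-membered carbon ring with a chlorine on C1. Its partner is `CO/[CH:5]=[CH:9]/C=O`, with a methoxy group on C5 and an aldehyde group on C9. Two bonds form. C1-C9 is a new bond, and C4-C5 is a new bond. Within the diene, C1-C3 drops to a single bond. C7-C4 drops to a single bond. C3-C7 rises to a double bond. In the alkene, C9-C5 drops to a single bond. The product is `CO[C@@H]1[C@@H](C=O)[C@]2(Cl)C=C[C@H]1C2`, a bicycle with the methylene group as the bridge. The diene is held s-cis by its own ring, and the saddle point is the exo one. That settles the step.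

Now the energies. I fix the convention: what follows is electronic energy at B3LYP-D3(BJ)/def2-SVP in the gas phase wherever nothing else is named, with each barrier counted from the separated molecules. The saddle point and the minima on both sides were optimised at that level, and every other level is a single point on those structures. How high is the barrier at the geometry's own level? I get a 14.9 kcal/mol barrier in electronic energy above the separated molecules at B3LYP-D3(BJ)/def2-SVP in the gas phase. What does the step release there? The calculation finds a reaction energy of -19.2 kcal/mol in electronic energy between the separate, relaxed molecules of the two sides at B3LYP-D3(BJ)/def2-SVP in the gas phase.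

What is left when the dispersion term is taken away and everything else is kept? The result is a 26.0 kcal/mol barrier in electronic energy above the separated molecules at B3LYP/def2-SVP//B3LYP-D3(BJ)/def2-SVP in the gas phase. I note that at B3LYP-D3(BJ)/def2-SVP, in electronic energy, the D3(BJ) dispersion term lowers the barrier, counted from the separated molecules, by 11.1 kcal/mol. The two sides are then separated by a reaction energy of -9.0 kcal/mol in electronic energy between the separate, relaxed molecules of the two sides at B3LYP/def2-SVP//B3LYP-D3(BJ)/def2-SVP in the gas phase.

Next level, same basis set. What does it make of the barrier? Here I find an 18.7 kcal/mol barrier in electronic energy above the separated molecules at ωB97X-D/def2-SVP//B3LYP-D3(BJ)/def2-SVP in the gas phase. Against the starting level, going from B3LYP-D3(BJ)/def2-SVP to ωB97X-D/def2-SVP//B3LYP-D3(BJ)/def2-SVP, in electronic energy in the gas phase, raises the barrier, counted from the separated molecules, by 3.8 kcal/mol. For the whole step it yields a reaction energy of -25.9 kcal/mol in electronic energy between the separate, relaxed molecules of the two sides at ωB97X-D/def2-SVP//B3LYP-D3(BJ)/def2-SVP in the gas phase.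

One level remains, with another basis set. The single points return a 21.8 kcal/mol barrier in electronic energy above the separated molecules at ωB97M-V/def2-TZVP//B3LYP-D3(BJ)/def2-SVP in the gas phase. With it comes a reaction energy of -23.0 kcal/mol in electronic energy between the separate, relaxed molecules of the two sides at ωB97M-V/def2-TZVP//B3LYP-D3(BJ)/def2-SVP in the gas phase. And the shift of the barrier? Going from B3LYP-D3(BJ)/def2-SVP to ωB97M-V/def2-TZVP//B3LYP-D3(BJ)/def2-SVP, in electronic energy in the gas phase, raises the barrier, counted from the separated molecules, by 6.8 kcal/mol.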